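`C[C:3]1=[C:5](Br)[CH2:2][S:7](=O)(=O)[CH2:1]1`

Look at C2-S7 and C1-S7 in `C[C:3]1=[C:5](Br)[CH2:2][S:7](=O)(=O)[CH2:1]1>>C[C:3]([C:5](Br)=[CH2:2])=[CH2:1].O=[S:7]=O`: these are the two bonds that have to break. As drawn, from left to right, this step is a cheletropic loss of sulfur dioxide from a 3-sulfolene to a diene. What do you have on the left? One molecule, a five-membered ring of four carbons and one sulfur. In it, C3 and C5 share a double bond, and S7 carries two doubly bonded oxygens and is joined to both C1 and C2. What do you have on the right? Two molecules: sulfur dioxide, which is S7 with its two oxygens, and an open chain running C1, C3, C5, C2. Which pair of atoms is newly bonded there? None is. C2-C5 rises to a double bond, C3-C1 rises to a double bond, and C5-C3 drops to a single bond. And what sits at the reacting atoms? C1 and C2 are methylene carbons, C3 bears a methyl group, and C5 bears a bromine atom. Reaction energies are differences between the separate, relaxed molecules of the two sides; the geometries come from B3LYP-D3(BJ)/def2-SVP and stay the same at both levels; all energies are electronic energies in the gas phase. From M06-2X/def2-TZVP to ωB97M-V/def2-TZVP this step's reaction energy goes from 19.3 kcal/mol to 19.5 kcal/mol: a shift of +0.2 kcal/mol. For this class (493 counted steps), the median shift is +0.8 kcal/mol, with eight of ten between +0.4 kcal/mol and +1.5 kcal/mol; this step is among those counted and lies under that span. For a further step in this class, the estimate of the reaction energy at ωB97M-V/def2-TZVP is the value at M06-2X/def2-TZVP plus 0.8 kcal/mol, give or take 0.7 kcal/mol, that span's farthest reach from its median; the margin is on the shift between the two levels alone, not on how accurate either level is. For this step the rule yields 19.3 kcal/mol plus 0.8 kcal/mol, that is 20.1 kcal/mol; the calculation at ωB97M-V/def2-TZVP has 19.5 kcal/mol; 0.6 kcal/mol apart, inside the margin; since the margin is the span's longer side, a step beyond the end nearer the median can still lie inside it.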